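`N[c:2]1[cH:3][n:5][n:6][nH:7]1`

The bonds that change here all lie in one ring of five atoms: C2, C3, N5, N6 and N7, the ring of the starting material `Nc1cnn[nH]1` itself. With labels it is written `N[c:2]1[cH:3][n:5][n:6][nH:7]1`. C2 carries the amino group outside the ring and is joined to N7, the ring nitrogen that bears a hydrogen. C3 carries a hydrogen and is joined to N5, and N6 links N5 to N7.

The product is `N[C:2](=[CH:3][N+:5]#[N:6])[NH-:7]`, an open chain. In the drawing, N6-N7 breaks, and that is the one bond of the ring that is given up. N6 ends up as the terminal atom of a diazo-type end group, with the formal positive charge on N5. N7 stays on C2 and is drawn with its hydrogen and a formal negative charge. The calculation also marks changes in bond order for C2-N7, C2-C3 and N5-N6, further bonds of the same ring.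

As someone who wants to know what this ring opening costs, I have three questions. Do the bonds change in one go or in separate phases? Where on the way does the top of the hill lie? And how high is it?

A word on conventions is needed to start with: the bond orders are of Wiberg's kind, in the IAO basis. For the energies, barriers are counted from the minimum at the reactant end of the path; unless something else is named they are given in electronic energy, in the gas phase, at B3LYP-D3(BJ)/def2-SVP.

On the course of events, along the path the bonds change in one stage. How does the bond between the two ring nitrogens come along? The calculation finds that N6-N7 reaches half of its change at 40% of the stretch of the path in which the bonds change.

Now look at the molecule at a point of the path beyond that mark, and there at the gap between the two nitrogen atoms and at the energy. The calculation finds that 51% into the stretch of the path in which the bonds change, the electronic energy at B3LYP-D3(BJ)/def2-SVP in the gas phase stands at 21.9 kcal/mol above the minimum at the reactant end of the path; N6-N7 is 2.03 Å long (bond order 0.47).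

Where does the summit come? According to the calculation, the transition state comes at 61% of the stretch of the path in which the bonds change, and judged by how far the bond changes have come, the transition state is late.

How high is it, then? For the ring opening the path itself gives a barrier of 22.3 kcal/mol in electronic energy above the minimum at the reactant end of the path at B3LYP-D3(BJ)/def2-SVP in the gas phase. Energies recomputed on the same geometries give a barrier of 26.7 kcal/mol in electronic energy above the minimum at the reactant end of the path at ωB97M-V/def2-TZVP//B3LYP-D3(BJ)/def2-SVP in the gas phase.

What remains is the far side of the summit. There the thing to look at is again the distance between the two nitrogen atoms, the order of the bond between them, and where the energy stands. The calculation finds that 74% into the stretch of the path in which the bonds change, the electronic energy at B3LYP-D3(BJ)/def2-SVP in the gas phase stands at 21.8 kcal/mol above the minimum at the reactant end of the path; N6-N7 is 2.30 Å long (bond order 0.25).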